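The forecaster had the drawn structures, the list of changing bonds, and the name of the level and the medium. It had no energy and no distance. This is the step it was shown: `[C@H:2]1(O)[C@H:8]([O:5][C:9](=[O:7])C)CO[C@H]1Oc1c(C)c2oc(=O)c(cc2cc1)NC(=O)c1cc(c(cc1)O)CC=C(C)C>>[C:9](=[O:5])([OH:7])C.c1c2c(c(C)c(cc2)O[C@@H]2OC[CH:8]=[C:2]2O)oc(c1NC(=O)c1ccc(c(CC=C(C)C)c1)O)=O`. This is a loss of acetic acid from an acetate.

What can be read off the drawing? The acetate hangs on C8 through O5, and O7 is its carbonyl oxygen. C2, the neighbour of C8, bears a hydroxyl group and H2. The saturated ring that carries the acetate has five atoms, one of them oxygen. Across the arrow, O7-H2 forms, while O5-C8 and C2-H2 break. C8-C2 becomes a double bond. In the acetic acid, C9-O7 drops to a single bond and C9-O5 is the double bond.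

What could be argued from that alone? The forecaster pictured O7 taking H2 from C2 in one concerted event with the loss of O5 from C8. It expected C8 to carry some positive charge at the transition state. The forecaster thought that a secondary carbon would bear such a charge a little better than a primary one. It reasoned that the ring oxygen and the acetal carbon next to C2 would work against that charge. The hydroxyl group on C2 should help by making H2 easier to release. The forecaster judged that this help would count only modestly. From these items the forecaster inferred one figure for the barrier. It expected H2 to sit roughly between C2 and O7 at the saddle point. The forecaster reasoned that the carbon-oxygen cleavage would be further on and that O7 would be a strong acceptor. From this it inferred a figure for each of the two bonds to H2.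

How high is the step, then? Any answer needs a stated setting. Counting starts at the path's first minimum, with gas-phase electronic energy. The origin of structures and energies is OrbMol v2, a neural network potential. The potential was fitted to ωB97M-V/def2-TZVPD. A small network taught on like steps at the potential's target DFT level adjusted the electronic energies and left the geometries unchanged. The calculated step has a barrier of 50.4 kcal/mol. The blind forecast of 48.0 kcal/mol for the barrier ended up 2.4 kcal/mol too low. The barrier comes from one starting conformer.

And how do the two sides of the step compare? Beside the barrier stands a 7.2 kcal/mol reaction energy between the minima at either end, the products staying together as one complex.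

Next come the bonds, and a reader has to ask what a bond order means here. GFN2-xTB gave the Wiberg bond orders. The acetate carbon C9 is the place to look at: the saddle point shows a bond order of 1.41 for C9-O7 at the saddle point and a bond order of 1.47 for C9-O5. In the ring, the calculation returns a bond order of 1.33 for C8-C2.

What of the bond to the leaving oxygen? The computation gives O5-C8 of length 1.43 Å at the path's start and an O5-C8 distance of 1.95 Å at the transition state. Its bond order is the next number, with a bond order of 0.36 for O5-C8.

That leaves H2 and its two partners. On the carbon side, the saddle point has a bond order of 0.39 for C2-H2. The distances there are a C2-H2 distance of 1.09 Å at the path's reactant end and a C2-H2 distance of 1.36 Å at the saddle point. The forecast of 1.32 Å for C2-H2 was 0.04 Å too short.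

On the oxygen side, the saddle point has a bond order of 0.42 for O7-H2. The acetic acid comes with O7-H2 measuring 0.98 Å in the path's last minimum, and the saddle point with O7-H2 measuring 1.25 Å in the transition structure. The forecast of 1.29 Å for O7-H2 proved 0.04 Å too long. The electronic energies contain no zero-point energy, while a hydrogen moves in this step.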